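Both paths start from one molecule, `NC(=O)[C:4](=[CH2:2])/[CH:6]=[CH:3]\[CH:1]=[CH:8]/[CH3:5]`. Its carbon chain runs from the methylene end C2 through C4, C6, C3, C1 and C8 to the methyl carbon C5, with double bonds between C2 and C4, between C6 and C3 and between C1 and C8, and with the amide group on C4. Both paths take the same hydrogen, H5, off C5: H5-C5 breaks in each. In each, C5-C8 rises to a double bond, C8-C1 drops to a single bond, C1-C3 rises to a double bond and C3-C6 drops to a single bond.

Where does H5 land? One answer is C6, on the one-five hydrogen shift to Z-alkene: `C=C(C(N)=O)/[CH:6]=[CH:3]\[CH:1]=[CH:8]/[CH3:5]>>C=C(C(N)=O)[CH2:6]/[CH:3]=[CH:1]\[CH:8]=[CH2:5]`. Here H5-C6 forms. Counted along the chain, C5, C8, C1, C3 and C6 make five carbons. The double bond between C2 and C4 stands in the product as it stands in the reactant, and C6 ends up as a methylene carbon between the carbon bearing the amide group and the new diene.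

The other answer is C2, on the one-seven hydrogen shift to EZ-alkenes: `NC(=O)[C:4](=[CH2:2])/[CH:6]=[CH:3]\[CH:1]=[CH:8]/[CH3:5]>>NC(=O)/[C:4]([CH3:2])=[CH:6]/[CH:3]=[CH:1]\[CH:8]=[CH2:5]`. Here H5-C2 forms, and the count along the chain from C5 to C2 comes to seven carbons. The change runs on to the end of the chain: C6-C4 rises to a double bond and C4-C2 drops to a single bond. C2 ends up as a methyl group on C4, and three double bonds again alternate along the chain, now from C4 to C5.

Three questions stay open. Where does H5 stand between its two carbons at each transition state? How high is each barrier? And what goes with the barrier?

To speak of how far a bond has come, one convention is needed: bond orders are Wiberg bond orders in the IAO basis, at B3LYP-D3(BJ)/def2-SVP. Take the one-five path, where H5 passes from C5 to C6. Its saddle point shows 1.46 Å for H5-C6 and 1.43 Å for H5-C5 at the transition state of the one-five hydrogen shift to Z-alkene path. How far has each of the two bonds come there? At the transition state of the one-five hydrogen shift to Z-alkene path, H5-C5 and H5-C6 are about equally far along.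

On the one-seven path H5 passes from C5 to C2. The saddle point of this path shows 1.36 Å for H5-C2 and 1.36 Å for H5-C5 at the transition state of the one-seven hydrogen shift to EZ-alkenes path. At the transition state of the one-seven hydrogen shift to EZ-alkenes path, H5-C5 and H5-C2 are about equally far along.

Where do the two transition states stand on their paths? The transition state is central in both paths, and the two paths are about the same in the mean share of their change in bond order that the two forming and breaking bonds have made and the synchronicity, all at the transition state. What differs between them is the distance of the one bond that both paths break. H5-C5 at the transition state of the one-seven hydrogen shift to EZ-alkenes path, 1.36 Å, is shorter than that bond at the transition state of the one-five hydrogen shift to Z-alkene path, 1.43 Å.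

Energies come next: here the level is ωB97M-V/def2-TZVP//B3LYP-D3(BJ)/def2-SVP in the gas phase, energies are told in electronic energy and a barrier is measured from the reactant at its lowest located minimum, save where something else is named. How high are the two barriers? In the calculation, from the one-seven hydrogen shift to EZ-alkenes path to the one-five hydrogen shift to Z-alkene path the barrier in electronic energy above the reactant at its lowest located minimum at ωB97M-V/def2-TZVP//B3LYP-D3(BJ)/def2-SVP in the gas phase goes up by 14.9 kcal/mol, from 25.4 kcal/mol to 40.3 kcal/mol. With these barriers in place, the one-seven hydrogen shift to EZ-alkenes path is favoured over the one-five hydrogen shift to Z-alkene path, of the paths computed. Beside this pair stands a second one: the barrier in electronic energy above the reactant at its lowest located minimum at B3LYP-D3(BJ)/def2-SVP in the gas phase on the one-five hydrogen shift to Z-alkene path, 37.6 kcal/mol, is higher than that on the one-seven hydrogen shift to EZ-alkenes path, 18.1 kcal/mol.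

And the two products, the one with its methylene carbon C6 and the one with its methyl group on C4? The reaction energy in electronic energy between the reactant and the product, each at its lowest located minimum at ωB97M-V/def2-TZVP//B3LYP-D3(BJ)/def2-SVP in the gas phase on the one-five hydrogen shift to Z-alkene path, 1.6 kcal/mol, is higher than that on the one-seven hydrogen shift to EZ-alkenes path, -3.4 kcal/mol.

One question remains. Does the barrier go along with the H5-C5 distance at the transition state? In this pair the lower barrier in electronic energy above the reactant at its lowest located minimum at ωB97M-V/def2-TZVP//B3LYP-D3(BJ)/def2-SVP in the gas phase goes with the shorter H5-C5 distance at the transition state.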